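Start with what sits on the reacting atoms in `COC/[CH:7]=[CH:4]/[CH:6]=[CH:2]\[CH:8]=[C:3]=O>>COC[C@H:7]1[CH:4]=[CH:6][CH:2]=[CH:8][C:3]1=O`: C7, one end of the chain, carries a methoxymethyl group and one hydrogen, and C3, the other end, carries the ketene oxygen and no hydrogen. The step drawn here, read from left to right, is a six-electron ring closure of a dienylketene to a cyclohexa-2,4-dienone.

The reactant `COC/[CH:7]=[CH:4]/[CH:6]=[CH:2]\[CH:8]=[C:3]=O` is one open chain of six carbons, running C7, C4, C6, C2, C8, C3. Three carbon-carbon double bonds stand along it: C4-C7, C2-C6 and C3-C8. C3 also holds a double bond to oxygen. The ketene unit is C8, C3 and that oxygen. C4, C6, C2 and C8 each carry one hydrogen and no other substituent. The methoxymethyl group is joined to C7 through its methylene carbon, and its ether oxygen lies between that carbon and a methyl group. Two drawn double-bond geometries are worth noting. C2-C6 is cis, with C4 and C8 on the same side of it. C4-C7 is trans, with the methoxymethyl group and C6 on opposite sides of it.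

Now the bond changes. One new bond is needed: C3-C7 forms, joining the two chain ends. No bond breaks. The other five changes are changes of order between atoms that stay bonded. C4-C7 drops to a single bond, C2-C6 drops to a single bond, and C3-C8 drops to a single bond. C6-C4 rises to a double bond, and C8-C2 rises to a double bond. The carbon-oxygen double bond at C3 is drawn the same on both sides, and the methoxymethyl group appears unchanged on both sides.

The product `COC[C@H:7]1[CH:4]=[CH:6][CH:2]=[CH:8][C:3]1=O` has a new six-membered all-carbon ring, closed by C3-C7. C3 now bears the ring ketone oxygen, and C7 is now a stereocentre bearing its hydrogen and the methoxymethyl group.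

In this class one molecule passes through the saddle point; level, geometries and harmonic frequencies: B3LYP-D3(BJ)/def2-SVP; an ideal gas, 298.15 K, 1 atm; barriers count from the reactant at its lowest located minimum. From electronic to Gibbs free energy a barrier adds three changes: zero-point energy, thermal enthalpy, and entropy times minus the temperature. In electronic energy 9.1 kcal/mol, in free energy 10.7 kcal/mol: this reaction's correction comes to +1.6 kcal/mol. One molecule keeps its translation and nearly all its rotation: the entropy term alone comes to +2.5 kcal/mol. Over 66 counted reactions of the class: a median of +1.3 kcal/mol, +0.7 kcal/mol to +2.1 kcal/mol for four in five; here it lies inside that range. For a further reaction of the class: its electronic barrier plus 1.3 kcal/mol, margin 0.8 kcal/mol: enough in at least four of five counted reactions. Here: 9.1 kcal/mol plus 1.3 kcal/mol makes 10.4 kcal/mol, against 10.7 kcal/mol computed: 0.3 kcal/mol apart, inside the margin.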